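What could the forecaster see? It had the drawing, the bonds that change, the level, the medium and the question put to it. It had no number from the calculation. Everything it said came from the structures alone. The reaction as drawn is `CCC[C:2]#[N+:5][S-:6].c1cc([C:3]#[CH:9])ccn1>>CCC[c:2]1[n:5][s:6][cH:9][c:3]1-c1ccncc1`.

The step drawn here, read from left to right, is a 1,3-dipolar cycloaddition of a nitrile sulfide to an alkyne.

Partner A is `CCC[C:2]#[N+:5][S-:6]`, which bears C2, N5 and S6, and partner B is `[CH:9]#[C:3]c1ccncc1`, which bears C3 and C9.

What must happen in the drawing? In partner A, N5 stands between C2 and S6, with a positive formal charge on N5 and a negative one on S6. In partner B, C3 and C9 are the two alkyne carbons, joined by the triple bond. A propyl chain is attached to C2 and a pyridine ring to C3, while C9 carries hydrogen. Two bonds form, C2-C3 and S6-C9, and a five-membered ring closes through C2, N5, S6, C9 and C3.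

Where did the forecaster expect the transition state to lie? The forecaster judged partner A to be a short-lived high-energy molecule. It expected a strongly exergonic step toward the new ring. An early transition state should come of that, with both forming bonds still long.

How long should those two bonds be? The forecaster reasoned that C2-C3 would be the stronger bond with the shorter equilibrium length. It thought that the frontier orbitals would also favour this contact. One would expect the sulfur end to stay further out, given its diffuse orbital and long equilibrium bond.

And the barrier? The forecaster reasoned that the reactive partner A and the activated alkyne should keep the electronic barrier down. It expected a bimolecular free-energy barrier to carry an entropic penalty on top of that.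

What does the calculation hold at the top of the path? The path has a single stage. The saddle point between the two sides has a single imaginary frequency of 378i cm-1. Of the stretching of the two forming bonds in the imaginary mode, C2-C3 makes up 74%, and of the stretching of the two forming bonds in the imaginary mode, S6-C9 makes up 26%.

How long are the two contacts there? For the carbon-carbon contact the optimised structure has C2-C3 at 2.41 Å at the transition state. The forecast of 2.15 Å for C2-C3 is 0.26 Å shorter than the calculated value.

The contact to sulfur comes next, with S6-C9 at 2.51 Å in the computed geometry. The forecast of 2.55 Å for S6-C9 is 0.04 Å longer than the calculated value and counts as a hit.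

At the other end of the path the ring has C2-C3 at 1.45 Å at the product end of the path and S6-C9 at 1.72 Å.

How far have the bonds come at the saddle point? By bond order is meant the Wiberg bond order in the IAO basis, by charge the IAO charge, at B3LYP-D3(BJ)/def2-SVP. The calculation shows C2-C3 with a bond order of 0.20 at the transition state and S6-C9 with a bond order of 0.32. The multiple bonds of the partners appear as C2-N5 with a bond order of 2.24 and C3-C9 with a bond order of 2.52. C2-C3 has covered 17% of the way to its product bond order, and S6-C9 has covered 25% of the way to its product bond order. On average the two forming bonds stand at 21% of their change in bond order. The blind forecast that the transition state would be early holds: the transition state is early.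

How much charge has moved by then? Partner A has given up 0.15 e of charge at the transition state, and partner B has taken up 0.15 e of charge at the transition state. The path carries S6 with a charge of -0.14 e at the reactant end of the path and then S6 with a charge of 0.06 e at the transition state.

Now the energies. Unless something else is named, an energy here is a free energy (harmonic, 1 M) at ωB97M-V/def2-TZVP on geometries from B3LYP-D3(BJ)/def2-SVP in the gas phase, and a barrier is counted from the separated molecules.

What does it cost to distort the partners? The electronic distortion energy of partner A at B3LYP-D3(BJ)/def2-SVP in the gas phase, 13.7 kcal/mol, is larger than that of partner B, 9.5 kcal/mol. The 13.7 kcal/mol of electronic energy to distort partner A, the 9.5 kcal/mol of electronic energy to distort partner B and the electronic interaction energy of -19.2 kcal/mol between them add up to the barrier of 4.0 kcal/mol in electronic energy above the separated molecules at B3LYP-D3(BJ)/def2-SVP in the gas phase.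

What does the whole step come to? The two ends of the step stand apart by a reaction energy in free energy (harmonic, 1 M) between the separate, relaxed molecules of the two sides at ωB97M-V/def2-TZVP//B3LYP-D3(BJ)/def2-SVP in the gas phase that comes to -69.1 kcal/mol.

How high is the free-energy climb? With the saddle point and the minima on both sides kept as optimised at B3LYP-D3(BJ)/def2-SVP, the barrier in free energy (harmonic, 1 M) above the separated molecules in the gas phase comes to 15.3 kcal/mol at B3LYP-D3(BJ)/def2-SVP, 25.9 kcal/mol at B3LYP/6-31G(d), 21.5 kcal/mol at M06-2X/def2-TZVP, 20.7 kcal/mol at ωB97X-D/6-311+G(d,p) and 19.7 kcal/mol at ωB97M-V/def2-TZVP. The blind forecast of 22.0 kcal/mol for the barrier in free energy (harmonic, 1 M) above the separated molecules at ωB97M-V/def2-TZVP//B3LYP-D3(BJ)/def2-SVP in the gas phase lies 2.3 kcal/mol over the calculated value.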